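What changes between the two sides of this step, atom by atom, and how does the step stand among others of its class?

Start with the groups around the reacting atoms, which the drawing shows: `COC(=O)[c:9]1c(=O)o[cH:3][cH:2][cH:5]1.C/[CH:8]=[CH:4]/CO>>COC(=O)[C@:9]12C(=O)O[C@H:3]([CH:2]=[CH:5]1)[C@@H:8](C)[C@@H:4]2CO`. The step drawn here, read from left to right, is a Diels-Alder reaction of a 2-pyrone with an alkene.

The pyrone on the left is a six-membered ring holding one oxygen and a lactone carbonyl group. Its carbon C9 carries the methyl ester group, has no hydrogen and stands next to the lactone carbonyl carbon. At the other end of the diene unit, C3 carries one hydrogen and is bonded to the ring oxygen. C5 and C2 lie between them, each with one hydrogen. The alkene is a chain of four carbons with a trans double bond between C8 and C4: C8 carries a methyl group, C4 a hydroxymethyl group, and each has one hydrogen.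

On the right stands one molecule, a bicyclic lactone. Two bonds form: C9-C4 forms between the ester-bearing carbon and the hydroxymethyl-bearing carbon, and C3-C8 forms between the oxygen-bearing carbon and the methyl-bearing carbon. No bond breaks in the drawing. With the pyrone ring written in alternating single and double bonds, C9-C5 drops to a single bond, C2-C3 drops to a single bond, and C5-C2 rises to a double bond. In the alkene part, C4-C8 drops to a single bond. C9 and C3 are the bridgeheads, linked through the lactone carbonyl carbon and the ring oxygen, through C5 and C2, and through C4 and C8. The product is drawn with a defined configuration at C9, C3, C8 and C4.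

A reaction energy is the difference between the separate, relaxed molecules of the two sides; the energies are electronic, in the gas phase; the geometries come from B3LYP-D3(BJ)/def2-SVP and stay the same at both levels. From B3LYP-D3(BJ)/def2-SVP to B3LYP-D3(BJ)/def2-TZVP this step's reaction energy goes from -28.7 kcal/mol to -20.4 kcal/mol: the reaction energy shifts by +8.3 kcal/mol. Among the 317 steps counted for this class, the median shift is +7.0 kcal/mol, with eight of ten between +6.2 kcal/mol and +8.4 kcal/mol; among those counted, this step lies inside that span. As to a further step of the class, add 7.0 kcal/mol to its reaction energy at B3LYP-D3(BJ)/def2-SVP to estimate the one at B3LYP-D3(BJ)/def2-TZVP, allowing 1.4 kcal/mol, that span's farthest reach from its median; the margin tells how well the one level can stand in for the other in this class, not how accurate either is. Applied to this step, the rule turns -28.7 kcal/mol into -21.7 kcal/mol (plus 7.0 kcal/mol); the calculation at B3LYP-D3(BJ)/def2-TZVP has -20.4 kcal/mol; the difference, 1.3 kcal/mol, is inside the margin. With the geometries unchanged, a better level, ωB97M-V/def2-TZVP, gives this step a reaction energy of -33.8 kcal/mol.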